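Which bonds are made and broken in `C/[C:4]([CH:5]=[CH2:3])=[CH:8]/[C:7](C)=[C:2]=O>>C[C:4]1=[CH:5][CH2:3][C:2](=O)[C:7](C)=[CH:8]1`, and what happens to its barrier between two kinds of calculation?

As drawn, from left to right, this step is a six-electron ring closure of a dienylketene to a cyclohexa-2,4-dienone.

C2-C3 is the bond to be made, and it joins the ketene carbon C2 to the methylene end C3 of the vinyl group. C2-C7, C8-C4 and C5-C3 each drop to a single bond; C7-C8 and C4-C5 each rise to a double bond. In the reactant, C2 bears the oxygen and C7 bears a methyl group; C8 bears one hydrogen and links C7 to C4, which bears a methyl group and the vinyl group. The product is a six-membered ring closed by C2-C3, with C2 now a ketone carbon and C3 a methylene group.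

Geometries from B3LYP-D3(BJ)/def2-SVP; on them electronic energies in the gas phase, barriers from the reactant at its lowest located minimum. Between M06-2X/def2-TZVP and ωB97M-V/def2-TZVP this step's barrier moves by -0.6 kcal/mol: from 14.0 kcal/mol to 13.4 kcal/mol. The 115 steps of its class computed alike show -0.7 kcal/mol in the median for that change, eight of ten between -1.1 kcal/mol and -0.4 kcal/mol: this step lies inside that span. Take the barrier at M06-2X/def2-TZVP of a next step computed alike and add the median of its class; the barrier at ωB97M-V/def2-TZVP should lie within 0.4 kcal/mol of that: it held in eight of ten or more of these steps. If nothing is added, this step's barrier at M06-2X/def2-TZVP is 0.6 kcal/mol off the one at ωB97M-V/def2-TZVP; adding the median gives 13.3 kcal/mol and leaves 0.1 kcal/mol: within the allowance. This step belongs to the 115 steps counted.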